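The question is what happens in the step `CCC[C:9]#[N+:6][S-:2].Clc1cccc([C:4]#[N:5])c1>>CCC[c:9]1[n:6][s:2][c:4](-c2cccc(Cl)c2)[n:5]1`: which bonds change, what the transition state looks like and how high the barrier is.

Two bonds form, C9-N5 and S2-C4, and the drawing has no bond that breaks; C9-N6 and N5-C4 stay in place as bonds of the new ring. As drawn, from left to right, this step is a 1,3-dipolar cycloaddition of a nitrile sulfide to a cyano group. Partner A is `CCC[C:9]#[N+:6][S-:2]`, which bears S2, N6 and C9, and partner B is `[N:5]#[C:4]c1cccc(Cl)c1`, which bears C4 and N5. Partner A carries a propyl chain on C9, and partner B carries a chlorophenyl ring on C4. The product has a five-membered ring. Read round that ring, the atoms run C9, N6, S2, C4, N5.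

Three questions are open: how long are the two new bonds at the saddle point, how far has each come, and which frontier pairing between the partners has the narrower gap?

The optimised saddle point has C9-N5 at 2.09 Å and S2-C4 at 2.62 Å at the transition state and a single imaginary frequency of 328i cm-1. The bond orders are of Wiberg's kind, in the IAO basis and the charges are IAO charges, at B3LYP-D3(BJ)/def2-SVP. How far has each new bond come? C9-N5 stands at 22% of its change in bond order at the transition state, and S2-C4 stands at 22% of its change in bond order. At the transition state, C9-N5 and S2-C4 are about equally far along. The two bonds drawn as triple bonds in the partners appear at this point as C9-N6 with a bond order of 2.24 at the transition state and N5-C4 with a bond order of 2.54. The transition state is early, and the path has a single stage.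

Now the energies. The level is ωB97M-V/def2-TZVP//B3LYP-D3(BJ)/def2-SVP in the gas phase, the energies are given in free energy (harmonic, 1 M) and a barrier is counted from the separated molecules, unless something else is named. The two partners offer two frontier pairings, each with its own gap. The gap from the HOMO of partner B to the LUMO of partner A at B3LYP-D3(BJ)/def2-SVP, 7.2 eV, is larger than the gap from the HOMO of partner A to the LUMO of partner B at B3LYP-D3(BJ)/def2-SVP, 3.7 eV. Which partner pays for the bending at the saddle point? The electronic distortion energy of partner A at B3LYP-D3(BJ)/def2-SVP in the gas phase, 15.7 kcal/mol, is larger than that of partner B, 7.2 kcal/mol. How do those costs meet the attraction between the distorted partners? The 15.7 kcal/mol of electronic energy to distort partner A, the 7.2 kcal/mol of electronic energy to distort partner B and the electronic interaction energy of -20.7 kcal/mol between them add up to the barrier of 2.2 kcal/mol in electronic energy above the separated molecules at B3LYP-D3(BJ)/def2-SVP in the gas phase.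

Turning to free energy, how high is the step? The calculation gives a 17.5 kcal/mol barrier at ωB97M-V/def2-TZVP//B3LYP-D3(BJ)/def2-SVP in the gas phase, in free energy (harmonic, 1 M), above the separated molecules. Where does the step end? It closes with a reaction energy of -43.0 kcal/mol at ωB97M-V/def2-TZVP//B3LYP-D3(BJ)/def2-SVP in the gas phase, in free energy (harmonic, 1 M), between the separate, relaxed molecules of the two sides.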